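`C[N:1]=[N+:4]=[N-:8].CC(=O)N[C:5](C)=[CH2:9]`

Five atoms make up the ring in which the bonds change: N1, N4 and N8 of the azide chain, and C5 and C9 of the carbon-carbon double bond. The whole reaction as drawn runs `C[N:1]=[N+:4]=[N-:8].CC(=O)N[C:5](C)=[CH2:9]>>CC(=O)N[C@@:5]1(C)[N:1](C)[N:4]=[N:8][CH2:9]1`. As drawn, from left to right, this step is a 1,3-dipolar cycloaddition of an azide to an alkene.

The two partners can be read atom by atom. In `C[N:1]=[N+:4]=[N-:8]` a methyl group sits on N1, the middle atom N4 carries the positive formal charge and the terminal atom N8 the negative one. In `CC(=O)N[C:5](C)=[CH2:9]` C5 bears a methyl group and the amide nitrogen, and C9 is the methylene end of the double bond.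

The drawn product `CC(=O)N[C@@:5]1(C)[N:1](C)[N:4]=[N:8][CH2:9]1` shows what has to change. Two new bonds, N1-C5 and N8-C9, close the ring. C5-C9 drops to a single bond. N1-N4 drops to a single bond as well. In the product C5 carries its methyl group, the amide nitrogen, N1 and C9, N1 keeps its methyl group, and C9 is a ring methylene bonded to N8.

The drawing leaves the energies and the course of the path open. Unless something else is named, barriers are counted from the complex of the two partners and given in electronic energy, in the gas phase, at B3LYP-D3(BJ)/def2-SVP. Bond orders are Wiberg bond orders in the IAO basis.

Start with the pairs of atoms that have to meet, N1 with C5 and N8 with C9. What lengths and bond orders do N1-C5 and N8-C9 show on the climb? At 23% of the stretch of the path in which the bonds change, the electronic energy at B3LYP-D3(BJ)/def2-SVP in the gas phase is 18.4 kcal/mol above the complex of the two partners, with N1-C5 at 2.38 Å (bond order 0.13), N8-C9 at 2.31 Å (0.18).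

Next comes the saddle point. Where does the transition state lie? The transition state lies at 43% of the stretch of the path in which the bonds change.

How high does the path reach there? The calculation finds a barrier that comes to 21.8 kcal/mol in electronic energy above the complex of the two partners at B3LYP-D3(BJ)/def2-SVP in the gas phase. Beside it stands a barrier that comes to 25.5 kcal/mol in electronic energy above the complex of the two partners at ωB97M-V/def2-TZVP//B3LYP-D3(BJ)/def2-SVP in the gas phase.

With the two forming bonds N1-C5 and N8-C9 as the measure, is this transition state early or late? Early or late is judged here by the bond orders: on average the two forming bonds have come 36% of their way at the transition state (early under 40%, late over 60%), which makes it early; the place on the way, in per cent of the stretch, is a second measure. The path runs in one stage.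

Beyond the saddle point the same two bonds remain to watch. What lengths and bond orders do N1-C5 and N8-C9 show on the descent? At 76% of the stretch of the path in which the bonds change, the electronic energy at B3LYP-D3(BJ)/def2-SVP in the gas phase is 8.4 kcal/mol above the complex of the two partners, with N1-C5 at 1.92 Å (bond order 0.62), N8-C9 at 1.66 Å (0.86).

The point at 76% of that stretch is not the path's end: its energy stands 26.2 kcal/mol above the minimum at the product end of the path. The step as drawn comes with a reaction energy that comes to -17.8 kcal/mol in electronic energy between the minima at the two ends of the path at B3LYP-D3(BJ)/def2-SVP in the gas phase.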